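Two bonds have to be made in `CC[N+:5](=[CH2:7])[O-:1].CCOC(=O)C[C:3]#[CH:2]>>CCOC(=O)C[C:3]1=[CH:2][O:1][N:5](CC)[CH2:7]1`: C7-C3 and O1-C2. On the other side of the ledger, nothing in the drawing comes apart. C7-N5 drops to a single bond, and C3-C2 goes from a triple bond to a double bond.

Take the two partners one at a time. One is `[CH2:7]=[N+:5]([O-:1])CC`. Its N5 carries the ethyl group and a formal plus charge, O1 carries the formal minus charge, and C7 is a methylene end double-bonded to N5. The other is `[CH:2]#[C:3]CC(=O)OCC`. Its C2 is the terminal alkyne carbon with its hydrogen, and C3 carries a methylene group that leads on to the ethyl ester.

The step drawn here, read from left to right, is a 1,3-dipolar cycloaddition of a nitrone to an alkyne.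

The product is `CCOC(=O)C[C:3]1=[CH:2][O:1][N:5](CC)[CH2:7]1`, which has a five-membered ring. Round that ring the atoms run O1, N5, C7, C3, C2 and back to O1. C7 is joined to the substituted alkyne carbon C3, so the side chain with the ester ends up on the ring carbon next to C7. N5 keeps its ethyl group, and neither N5 nor O1 has a formal charge any more.

The drawing stops there: how high the climb is and how the atoms stand along the way are matters for the calculation. For all that comes next, energies are given in electronic energy at B3LYP-D3(BJ)/def2-SVP in the gas phase and a barrier is counted from the complex of the two partners, unless something else is named. By bond order is meant the Wiberg bond order in the IAO basis, by charge the IAO charge.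

The pairs to watch along the path are C7-C3 and O1-C2. In the calculation, the point at 4% of the stretch of the path in which the bonds change has an electronic energy at B3LYP-D3(BJ)/def2-SVP in the gas phase of 6.3 kcal/mol above the complex of the two partners, with 2.66 Å for C7-C3 (bond order 0.06), 2.45 Å for O1-C2 (0.08).

Where does the transition state lie? Here, the transition state lies at 40% of the stretch of the path in which the bonds change.

How high does it stand? The calculation finds a barrier that comes to 15.0 kcal/mol in electronic energy above the complex of the two partners at B3LYP-D3(BJ)/def2-SVP in the gas phase. A second energy on the same structures gives a barrier that comes to 18.3 kcal/mol in electronic energy above the complex of the two partners at ωB97M-V/def2-TZVP//B3LYP-D3(BJ)/def2-SVP in the gas phase.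

How far have the two forming bonds come at the transition state? The two forming bonds have made 32% of their change in bond order at the transition state, on average: by that measure (under 40% early, over 60% late) it is early; where it lies on the way, in per cent of the stretch, is another measure. The path has a single stage.

What stands at C7-C3 and O1-C2 on the far side of the transition state? The point at 73% of the stretch of the path in which the bonds change has an electronic energy at B3LYP-D3(BJ)/def2-SVP in the gas phase of 5.2 kcal/mol below the complex of the two partners, with 1.76 Å for C7-C3 (bond order 0.81), 1.79 Å for O1-C2 (0.74). At 73% of that stretch the path is not yet at its end: the energy there lies 37.7 kcal/mol above the minimum at the product end of the path. The step as a whole has a reaction energy of -42.9 kcal/mol in electronic energy between the minima at the two ends of the path at B3LYP-D3(BJ)/def2-SVP in the gas phase.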